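The forecaster's first thought on seeing `C[C@H:2]([OH:3])[C@@H:6](N)[C:5]#N` was that the step would run through a ring of four atoms. The forecaster pictured O3 attacking C5 nearly side-on. Such a ring was expected to give poor orbital overlap. The forecaster reasoned that charge would have to separate with no medium to help, and that the products would gain no great stabilisation. The forecaster thought the amino group on C6 could help as the cyano group departs, and it thought that this help would not change the outcome for the barrier. The forecaster concluded that the barrier should be high. On geometry, both breaking bonds were expected to be stretched well beyond ordinary single bonds, with the carbon-carbon bond expected to be the longer one. The forecaster judged bond making and bond breaking to be comparably advanced and would therefore call the transition state central.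

What do the drawn structures themselves settle? The whole change is `C[C@H:2]([OH:3])[C@@H:6](N)[C:5]#N>>C/[CH:2]=[CH:6]\N.N#[C:5][OH:3]`. In the reactant O3 is the hydroxyl oxygen on C2, and C5 is the cyano carbon on C6, which also bears the amino group. In the products, `C/[CH:2]=[CH:6]\N` and `N#[C:5][OH:3]`, the oxygen sits on the cyano carbon. So O3-C5 forms, C6-C5 breaks, C2-O3 breaks, and C2-C6 rises to a double bond. The four reacting atoms C2, O3, C5 and C6 make the ring. The drawing says nothing on how far each bond has changed at the saddle point, and that has to be known next.

What are the distances? The calculation gives O3-C5 at 1.52 Å and C6-C5 at 1.59 Å and C2-O3 at 1.97 Å at the transition state. A length alone does not say how much bonding remains, and a measure has to be agreed: by bond order is meant the Wiberg bond order in the IAO basis, by charge the IAO charge, at B3LYP-D3(BJ)/def2-SVP on the data set's geometries. With that measure the saddle point shows O3-C5 with a bond order of 0.71 at the transition state and C2-C6 with a bond order of 1.09. On the two breaking bonds: the bond order of C2-O3 at the transition state, 0.41, is smaller than that of C6-C5, 0.79. How far has each come between the reactant picture and the product picture? The calculation says that O3-C5 stands at 59% of its change in bond order at the transition state, and C2-O3 stands at 57% of its change in bond order. For the carbon-carbon bond, C6-C5 stands at 22% of its change in bond order. Over the set, the three forming and breaking bonds have made 46% of their change in bond order on average. Where does the charge sit in the ring? The calculation finds O3 with a charge of -0.48 e and C5 with a charge of 0.21 e.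

How high is the saddle point? Before any energy is named, its convention must be fixed: unless something else is named, an energy here is an electronic energy at B3LYP-D3/TZVP in the gas phase, and a barrier is counted from the reactant as the data set optimised it on its own. The saddle point and the energies, at B3LYP-D3/TZVP, come from the RGD1 data set, which assigned the saddle point to this reaction with a trained classifier and reports no path followed from it at a DFT level; ours, on the data set's geometries, are the bond orders and charges, at B3LYP-D3(BJ)/def2-SVP. The calculation gives a barrier of 70.7 kcal/mol in electronic energy at B3LYP-D3/TZVP in the gas phase (above the reactant as the data set optimised it on its own). What do the two sides differ by? The calculation gives a reaction energy of 25.7 kcal/mol in electronic energy at B3LYP-D3/TZVP in the gas phase (between the molecules of the two sides, each as the data set optimised it on its own). For the way back it gives a reverse barrier of 45.0 kcal/mol in electronic energy at B3LYP-D3/TZVP in the gas phase (above the separate products, each as the data set optimised it on its own).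

Now the forecast, item by item. On the height: the blind forecast of 62.0 kcal/mol for the barrier in electronic energy at B3LYP-D3/TZVP in the gas phase (above the reactant as the data set optimised it on its own) came out 8.7 kcal/mol too low. On the carbon-carbon bond: the blind forecast of 2.05 Å for C6-C5 at the transition state came out 0.46 Å too long. On the carbon-oxygen bond: the forecast of 1.95 Å for C2-O3 came out 0.02 Å too short, which counts as a hit. On the position of the saddle point: the blind forecast that the transition state would be central holds: the saddle point is central.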